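`Cc1cc2[c:9]([C:4](=[O:2])[O-:5])[n:10][o:7][c:6]2cc1F`

C4-C9 and N10-O7 are the two bonds that have to break in `Cc1cc2[c:9]([C:4](=[O:2])[O-:5])[n:10][o:7][c:6]2cc1F>>Cc1cc([C:9]#[N:10])[c:6]([O-:7])cc1F.[C:4](=[O:2])=[O:5]`. Read the left side with me. The reactant has a five-membered ring fused to a benzene ring, and that benzene ring carries a methyl group and a fluorine atom. In the five-membered ring, C9 is joined to N10, N10 to O7 and O7 to C6, and C9 also carries the carboxylate group, whose carbon is C4. The formal negative charge stands on O5. Now the right side. What has to be made? No pair of atoms that starts apart ends up bonded. O5-C4 rises to a double bond in the carbon dioxide, C9-N10 ends as the triple bond of the cyano group, and O7, still on C6, now holds the formal negative charge.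

As drawn, from left to right, this step is a Kemp decarboxylation, in which a 1,2-benzisoxazole-3-carboxylate loses carbon dioxide as the N-O bond breaks, drawn as one step.

Two things stay open. How high is the saddle point between these two ends? And when you quote that height, which number do you mean?

To talk about height at all, you need a convention: unless something else is named, an energy here is an electronic energy at ωB97M-V/def2-TZVP on geometries from B3LYP-D3(BJ)/ma-def2-SVP (with p functions on hydrogen) in a conductor-like polarizable continuum model of acetonitrile and a barrier is counted from the reactant at its lowest located minimum; the geometries were optimised in that medium too. Start with the bare electronic energy, where the step has a barrier of 27.5 kcal/mol above the reactant at its lowest located minimum, in electronic energy at ωB97M-V/def2-TZVP//B3LYP-D3(BJ)/ma-def2-SVP (with p functions on hydrogen) in a conductor-like polarizable continuum model of acetonitrile. Is that the barrier? It is one barrier. Take in zero-point energy and you quote a barrier of 24.7 kcal/mol above the reactant at its lowest located minimum, in electronic energy with zero-point energy at ωB97M-V/def2-TZVP//B3LYP-D3(BJ)/ma-def2-SVP (with p functions on hydrogen) in a conductor-like polarizable continuum model of acetonitrile. Go on to enthalpy and you quote a barrier of 25.2 kcal/mol above the reactant at its lowest located minimum, in enthalpy at ωB97M-V/def2-TZVP//B3LYP-D3(BJ)/ma-def2-SVP (with p functions on hydrogen) in a conductor-like polarizable continuum model of acetonitrile.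

What is the free energy of activation? It is the difference between the saddle point and the reactant that enters the rate constant in transition state theory. In the harmonic treatment, you quote a barrier of 24.1 kcal/mol above the reactant at its lowest located minimum, in free energy (harmonic, 1 atm) at ωB97M-V/def2-TZVP//B3LYP-D3(BJ)/ma-def2-SVP (with p functions on hydrogen) in a conductor-like polarizable continuum model of acetonitrile. Treat the low modes after Grimme and your figure is a barrier of 24.2 kcal/mol above the reactant at its lowest located minimum, in free energy (low modes after Grimme, 1 atm) at ωB97M-V/def2-TZVP//B3LYP-D3(BJ)/ma-def2-SVP (with p functions on hydrogen) in a conductor-like polarizable continuum model of acetonitrile. Now change the standard state, keeping those low modes, and you have a barrier of 24.2 kcal/mol above the reactant at its lowest located minimum, in free energy (low modes after Grimme, 1 M) at ωB97M-V/def2-TZVP//B3LYP-D3(BJ)/ma-def2-SVP (with p functions on hydrogen) in a conductor-like polarizable continuum model of acetonitrile. Ask the same of the method behind the geometries: going from electronic energy to free energy (low modes after Grimme, 1 M) at B3LYP-D3(BJ)/ma-def2-SVP (with p functions on hydrogen) in a conductor-like polarizable continuum model of acetonitrile lowers the barrier, counted from the reactant at its lowest located minimum, by 3.3 kcal/mol.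

Where does the step lead? The step shows a reaction energy of -25.7 kcal/mol between the minima at the two ends of the path, in electronic energy at ωB97M-V/def2-TZVP//B3LYP-D3(BJ)/ma-def2-SVP (with p functions on hydrogen) in a conductor-like polarizable continuum model of acetonitrile. The geometry method gives a reaction energy of -24.4 kcal/mol between the minima at the two ends of the path, in electronic energy at B3LYP-D3(BJ)/ma-def2-SVP (with p functions on hydrogen) in a conductor-like polarizable continuum model of acetonitrile.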